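`CC(=O)[C:4](C)=[N+:5]=[N-:8].C[C:7]#[C:9]Br`

The bonds change in a ring of five atoms: C4, N5 and N8 from the diazo compound, C9 and C7 from the alkyne. The diazo partner is `CC(=O)[C:4](C)=[N+:5]=[N-:8]`. Its carbon C4 carries a methyl group and an acetyl group and is drawn with a double bond to N5, which bears the formal positive charge; the terminal nitrogen N8 bears the negative one. The other partner is `C[C:7]#[C:9]Br`, a triple bond with a methyl group on C7 and bromine on C9. The product is `CC(=O)[C@@:4]1(C)[N:5]=[N:8][C:9](Br)=[C:7]1C`, a five-membered ring in which C4 has become a carbon with four different neighbours.

Reading the two sides against each other gives the list of changes. C4-C7 forms, and N8-C9 forms. C4-N5 drops to a single bond. C7-C9 drops to a double bond, with the bromine and the methyl group still attached to its ends. The regiochemistry is fixed by the drawing: the carbon end of the diazo unit meets the methyl-bearing alkyne carbon, and the nitrogen end meets the bromine-bearing one.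

What stays open is what a drawing cannot show. How high is the climb? Where on the way does the top lie? How far apart are the two pairs of atoms at that top? Is there any stopping place between the partners and the ring?

Two conventions are needed to follow the path. For the energies, what follows is electronic energy at B3LYP-D3(BJ)/def2-SVP in the gas phase wherever nothing else is named, with each barrier counted from the complex of the two partners. For the bonds, by bond order is meant the Wiberg bond order in the IAO basis.

Start at the reactant end and look at the two gaps that have to close, carbon to carbon on one side of the ring and nitrogen to carbon on the other. 1% into the stretch of the path in which the bonds change, the electronic energy at B3LYP-D3(BJ)/def2-SVP in the gas phase stands at 14.3 kcal/mol above the complex of the two partners; C4-C7 is 2.68 Å long (bond order 0.05), N8-C9 is 2.57 Å long (0.06).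

The next thing to look for is the top of the profile, with the same two distances and the same two bond orders in view. In the calculation, the transition state lies at 33% of the stretch of the path in which the bonds change. 33% into the stretch of the path in which the bonds change, the electronic energy at B3LYP-D3(BJ)/def2-SVP in the gas phase stands at 22.1 kcal/mol above the complex of the two partners; C4-C7 is 2.35 Å long (bond order 0.25), N8-C9 is 2.21 Å long (0.28). As to its character, judged by how far the bond changes have come, the transition state is early.

Now to each of the two new bonds and the place where its change reaches the midway mark. For the carbon-carbon bond, C4-C7 reaches half of its change at 51% of the stretch of the path in which the bonds change. For the nitrogen-carbon bond, N8-C9 reaches half of its change at 53% of that stretch.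

On the question of a stopping place, the path runs in one stage.

That leaves the height itself. The path's own profile yields a 22.1 kcal/mol barrier in electronic energy above the complex of the two partners at B3LYP-D3(BJ)/def2-SVP in the gas phase. Single-point energies on the same geometries return a 23.8 kcal/mol barrier in electronic energy above the complex of the two partners at ωB97M-V/def2-TZVP//B3LYP-D3(BJ)/def2-SVP in the gas phase.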